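`c1n[c:7](C2OCCO2)[n:6][n:2][cH:1]1.CO[C:8]#[CH:3]`

Two bonds form, C1-C3 and C7-C8, and two break, C1-N2 and N6-C7, in the step we have on the board: `c1n[c:7](C2OCCO2)[n:6][n:2][cH:1]1.CO[C:8]#[CH:3]>>CO[c:8]1[c:7](C2OCCO2)nc[cH:1][cH:3]1.[N:6]#[N:2]`. Let us read the partners slowly. `[cH:1]1cn[c:7](C2OCCO2)[n:6][n:2]1` is a six-membered ring holding three nitrogen atoms, and its one substituent is a five-membered ring with two oxygen atoms. That substituent stands on C7, and C7 lies between N6 and the third ring nitrogen. C1 is bonded to N2, and N2 is bonded to N6, so the two nitrogen atoms that leave are already neighbours. `[CH:3]#[C:8]OC` brings two carbons: C3 with its hydrogen, and C8 with the methoxy group. Count round the product `CO[c:8]1[cH:3][cH:1]cn[c:7]1C1OCCO1` and we find a six-membered ring again, now with one nitrogen atom. The methoxy group and the five-membered ring stand there on neighbouring carbons, C8 and C7, while N2 and N6 depart as `N#N`.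

As drawn, from left to right, this step is a Diels-Alder reaction of a triazine or pyridazine with an alkyne in which dinitrogen leaves in the same kinetic step. From the saddle point the path followed at this level leads down to the aromatic ring and dinitrogen and passes the bicyclic adduct's geometry without stopping at a minimum.

We work with one set of geometries: the saddle point and the minima on both sides are optimised at B3LYP-D3(BJ)/def2-SVP, and every other level we take up is a single point on them. How high is the saddle point? What does the whole step come to? And how far apart do the levels stand for this one saddle point?

The level is B3LYP-D3(BJ)/def2-SVP in the gas phase, the energies are given in electronic energy and a barrier is counted from the complex of the two partners, unless something else is named. We begin where the geometries were found, and the calculation gives a 26.7 kcal/mol barrier above the complex of the two partners, in electronic energy at B3LYP-D3(BJ)/def2-SVP in the gas phase. For the whole step we read a reaction energy of -99.8 kcal/mol between the minima at the two ends of the path, in electronic energy at B3LYP-D3(BJ)/def2-SVP in the gas phase.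

Now we keep the basis set and take the next level. For the saddle point, this single point returns a 29.7 kcal/mol barrier above the complex of the two partners, in electronic energy at B3LYP/def2-SVP//B3LYP-D3(BJ)/def2-SVP in the gas phase. For the whole step it returns a reaction energy of -98.4 kcal/mol between the minima at the two ends of the path, in electronic energy at B3LYP/def2-SVP//B3LYP-D3(BJ)/def2-SVP in the gas phase. How does that stand beside the geometry's own level? Going from B3LYP-D3(BJ)/def2-SVP to B3LYP/def2-SVP//B3LYP-D3(BJ)/def2-SVP, in electronic energy in the gas phase, raises the barrier, counted from the complex of the two partners, by 3.0 kcal/mol.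

One level remains, and it differs in both functional and basis set. The saddle point carries a 31.4 kcal/mol barrier above the complex of the two partners, in electronic energy at ωB97X-D/6-311+G(d,p)//B3LYP-D3(BJ)/def2-SVP in the gas phase. The whole step comes to a reaction energy of -100.9 kcal/mol between the minima at the two ends of the path, in electronic energy at ωB97X-D/6-311+G(d,p)//B3LYP-D3(BJ)/def2-SVP in the gas phase. And beside the geometry's own level? Going from B3LYP-D3(BJ)/def2-SVP to ωB97X-D/6-311+G(d,p)//B3LYP-D3(BJ)/def2-SVP, in electronic energy in the gas phase, raises the barrier, counted from the complex of the two partners, by 4.7 kcal/mol.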